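The question is this: for `[c:2]1([O-:6])c(Oc2c(cc(cc2)Br)Br)ccc(Br)c1Br.c1cc(ccc1F)[CH2:8][Br:1]>>c1c(Oc2ccc(Br)c([c:2]2[O:6][CH2:8]c2ccc(F)cc2)Br)c(cc(c1)Br)Br.[Br-:1]`, which bonds change, what do they look like at the saddle point, and how high is the barrier?

In the substrate, O6 carries a formal negative charge and sits on the ring carbon C2. One ring neighbour of C2 bears a bromine. The other bears an oxygen that links to a second ring with two bromines on it. In the fluorobenzyl bromide, C8 is a methylene carbon that carries Br1 and a ring with fluorine para to C8. This partner is neutral, so each side of the equation holds a single negative charge, on O6 at the left and on Br1 at the right.

As drawn, the step is a substitution of halide by an aryloxide.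

The O6-C8 bond forms and the C8-Br1 bond breaks. In the product, O6 is bonded to both C2 and C8, and Br1 stands alone as bromide. Several questions are open. How long are these two bonds at the saddle point, and how much bond order does each have there? What angle do O6 and Br1 make at C8? Which partner gives electrons?

For comparison, the calculation gives C8-Br1 measuring 1.98 Å at the start of the path and an O6-C8 distance of 1.47 Å in the path's last minimum. The computed saddle point shows an O6-C8 separation of 1.92 Å and C8-Br1 at 2.65 Å in the transition structure.

In this answer, GFN2-xTB yielded the Wiberg bond orders and the charges. The two reacting bonds show an O6-C8 bond order of 0.38 at the transition state and a C8-Br1 bond order of 0.38. The O6-C2 bond, drawn single on both sides of the equation, has an O6-C2 bond order of 1.29.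

The geometry at C8 has O6-C8-Br1 at 164° at the saddle point.

As for the electrons, the substrate has given up charge at the transition state, and the fluorobenzyl bromide has taken up charge at the transition state.

What is the barrier?

The origin of both geometries and energies is a neural network potential named OrbMol v2.

For this height, barriers start from the complex of both partners, in gas-phase electronic energy, except where stated.

The calculation finds a 17.7 kcal/mol barrier. One starting conformer lies behind the barrier. The potential approximates ωB97M-V with def2-TZVPD.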